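`C=CO[C@H:12]([C:10]#[CH:13])[O:11][c:3]1[cH:6][cH:1][cH:2][cH:4][cH:8]1`

C6-C13 has to be made and O11-C12 has to be broken in `C=CO[C@H:12]([C:10]#[CH:13])[O:11][c:3]1[cH:6][cH:1][cH:2][cH:4][cH:8]1>>C=CO[CH:12]=[C:10]=[CH:13][C@H:6]1[C:3](=[O:11])[CH:8]=[CH:4][CH:2]=[CH:1]1`.

As drawn, from left to right, this step is a propargyl Claisen-type [3,3]-sigmatropic rearrangement to an allene. In the computed transition state, the group on the carbon losing its bond to oxygen is pseudo-axial: seen along the breaking bond, it lies nearer than that carbon's hydrogen to the carbon beyond the oxygen; a further search found a pseudo-equatorial saddle point about as high in electronic energy, so this record holds one of the two found, not shown lowest.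

What is the molecule on the left? It is a benzene ring with one oxygen substituent: O11 stands on the ring carbon C3 and links it to C12. C12 is a stereocentre as drawn. Beside O11 it holds a hydrogen, a vinyloxy group and an ethynyl group, whose triple bond C10-C13 ends in a hydrogen on C13. C6 is a ring carbon bonded to C3, and it bears a hydrogen.

What is the molecule on the right? It is a cyclohexadienone with a six-membered ring of the carbons C3, C6, C1, C2, C4 and C8. C6 is a tetrahedral stereocentre as drawn, with a hydrogen and the open chain on it. That chain is an allene of C13, C10 and C12, with a hydrogen on C13, and a hydrogen and the vinyloxy group on C12.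

How do the drawn bonds between these atoms differ? C3-O11 rises to a double bond, the ketone. C12-C10 rises to a double bond, and C10-C13 is a double bond on the right. In the ring, C6-C3, C6-C1, C3-C8 and C2-C4 are single bonds on the right, and C1-C2 and C4-C8 are double bonds.

The energies are electronic, in the gas phase; one set of geometries, optimised at B3LYP-D3(BJ)/def2-SVP, serves both levels; reaction energies are differences between the reactant and the product, each at its lowest located minimum. For this step the calculation gives a reaction energy of 13.3 kcal/mol at M06-2X/def2-TZVP and of 10.2 kcal/mol at ωB97M-V/def2-TZVP; that is a shift of -3.1 kcal/mol. In this class, with 197 steps counted, the median shift is -3.1 kcal/mol and eight of ten fall between -3.8 kcal/mol and -2.7 kcal/mol; this step is not among those counted; it lies inside that span. Given a further step of the class, take 3.1 kcal/mol off the value at M06-2X/def2-TZVP, and the result estimates its reaction energy at ωB97M-V/def2-TZVP; the margin is 0.7 kcal/mol, as far as that span reaches from the median; the margin tells how well the one level can stand in for the other in this class, not how accurate either is. On this step 13.3 kcal/mol less 3.1 kcal/mol gives 10.2 kcal/mol, which is the value computed at ωB97M-V/def2-TZVP to the tenth.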